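The bonds at stake sit in this step: `C[C@@H]1C[C:1](=[O:6])c2cc(-c3ccccc3)ccc21.[IrH+:3]<-1<-2<-3<-4<-5([N:4](S(=O)(=O)C)CC[NH2:7]5)<-[cH]5[cH-]1[cH]2[cH]4[cH]35>>C[C@@H]1C[C@H:1]([OH:6])c2cc(-c3ccccc3)ccc21.[Ir+:3]<-1<-2<-3<-45(<-[cH]6[cH]1[cH]2[cH]3[cH-]64)[N:4](S(=O)(C)=O)CC[NH:7]5`. As the drawing has it, C1-H3 and O6-H7 form, and Ir3-H3 and N7-H7 break. The drawing shows a transfer of two hydrogens, one from iridium and one from nitrogen, to a carbonyl group. The ketone carbon C1 lies in a five-membered ring fused to a benzene ring, which carries a phenyl group, and a methyl group sits on the ring carbon two atoms along from C1. On the other partner, H3 sits on Ir3 and H7 on N7. At the start Ir3 holds cyclopentadienyl and a mesylated ethylenediamine. A neural network potential named OrbMol v2 produced both geometries and energies. The whole is neutral, as the charges drawn on the metal and on its ring cancel. The two drawn molecules make up one complex at the start and at the end, and in the arrangement computed, the aromatic ring on C1 points away from the ring ligand of Ir3.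

The forecaster had the drawing, the kind of step, the method and a note on the starting form, and no number. The forecaster reasoned that the electron-rich ring ligand made the hydride on Ir3 more hydridic, while the sulfonyl group on N4 drew charge from the metal, which weakened that push slightly but helped the product side by making the metal a better acceptor once the amido form appeared. The proton on N7 seemed acidified by the metal, and its hydrogen bond to O6 meant the barrier was counted from a stabilised state. The forecaster judged the transfer outer-sphere, concerted and asynchronous, with H3 moving to C1 first and H7 following as alkoxide charge grew on O6 and pulled on it. Lost conjugation between the carbonyl and the fused aryl ring added a modest cost, but C1 was otherwise unhindered, and the forecaster settled on a low barrier. For the energy of the whole step, the forecaster set the gain in carbon-hydrogen and oxygen-hydrogen bonds against the loss of the carbonyl pi bond, the conjugation and the metal-hydride bond, and it reasoned that nitrogen donation in the amido product, with the alcohol hydrogen-bonding to N7, pointed to a slightly uphill result. At the saddle the forecaster pictured the bond from C1 to H3 still long and Ir3-H3 stretched only a little beyond its usual length.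

OrbMol v2 aims to copy ωB97M-V/def2-TZVPD, and a small network trained at that level on like steps corrected the electronic energies. The electronic energies hold no zero-point energy, while a hydrogen moves in this step. Barriers count from the starting form, as gas-phase electronic energy. This step carries a 25.6 kcal/mol barrier. Only one starting conformer and arrangement of the partners was followed. On the barrier the forecaster said 9.0 kcal/mol, which is 16.6 kcal/mol too low. The end lies 9.9 kcal/mol above the start, and the guess of 3.0 kcal/mol for end minus start was 6.9 kcal/mol too low.

Now the geometry. The hydride still bridges metal and carbon at the transition state, nearer to carbon, while the proton is on the move. In the starting form Ir3-H3 is 1.58 Å, at the top of the barrier 1.78 Å. On Ir3-H3 in the transition state the forecaster gave 1.73 Å, which is 0.05 Å too short. C1-H3 goes from 1.26 Å at the top of the barrier to 1.09 Å in the final form. The guess for C1-H3 in the transition state, 1.50 Å, lay 0.24 Å too long. At the top of the barrier the angle Ir3-H3-C1 comes to 151°. In the starting form N7-H7 is 1.02 Å, at the top of the barrier 1.26 Å. In the final form O6-H7 measures 0.96 Å. The saddle-point length of O6-H7 is left out, as the method fixes it less well. In the starting form O6-C1 is 1.21 Å, at the top of the barrier 1.32 Å, in the final form 1.42 Å. Ir3-N7 runs from 2.14 Å through 2.08 Å at the top of the barrier to 1.91 Å. Ir3-N4 goes from 2.12 Å through 2.07 Å at the top of the barrier to 2.05 Å.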